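Student: Which number is "the barrier" of this step?

Tutor: Start with the ring of five atoms in which the bonds change, and read it off the reaction as drawn: `COC[N:3]=[N+:1]=[N-:4].COB(OC)/[CH:7]=[CH:9]/C>>COC[N:3]1[N:1]=[N:4][C@@H:7](B(OC)OC)[C@@H:9]1C`

As drawn, from left to right, this step is a 1,3-dipolar cycloaddition of an azide to an alkene.

The ring holds N3, N1 and N4 from the three-nitrogen chain, with C7 and C9 from the carbon-carbon double bond. N3-C9 forms and N4-C7 forms, so the two ends of the chain close onto the two alkene carbons. C9-C7 drops to a single bond, and N3-N1 drops to a single bond. N1 stands in the middle of the chain and gains no bond to carbon. The methoxymethyl group stays on N3, the dimethoxyboryl group on C7 and the methyl group on C9.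

So two questions are open. How high does the saddle point of this ring lie over the two separated molecules? And how does that height read in each kind of energy? Every barrier below belongs to one and the same saddle point, so watch the name of the energy each time.

One convention comes first: unless the sentence names something else, read every energy as electronic energy at ωB97M-V/def2-TZVP on geometries from B3LYP-D3(BJ)/def2-SVP in the gas phase and every barrier as measured from the separated molecules.

Our starting point is a barrier that comes to 14.9 kcal/mol above the separated molecules, in electronic energy at ωB97M-V/def2-TZVP//B3LYP-D3(BJ)/def2-SVP in the gas phase.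

With the zero-point term included, the calculation arrives at a barrier that comes to 16.2 kcal/mol above the separated molecules, in electronic energy with zero-point energy at ωB97M-V/def2-TZVP//B3LYP-D3(BJ)/def2-SVP in the gas phase.

Enthalpy is the next kind, and it comes out as a barrier that comes to 15.5 kcal/mol above the separated molecules, in enthalpy at ωB97M-V/def2-TZVP//B3LYP-D3(BJ)/def2-SVP in the gas phase.

Free energy follows, where the harmonic treatment yields a barrier that comes to 30.0 kcal/mol above the separated molecules, in free energy (harmonic, 1 atm) at ωB97M-V/def2-TZVP//B3LYP-D3(BJ)/def2-SVP in the gas phase.

The low modes can also be handled after Grimme, and that route gives a barrier that comes to 30.6 kcal/mol above the separated molecules, in free energy (low modes after Grimme, 1 atm) at ωB97M-V/def2-TZVP//B3LYP-D3(BJ)/def2-SVP in the gas phase.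

One choice remains. The standard state of a free energy is the reference condition at which each species is taken to stand, and for dissolved species it is a fixed concentration in moles per litre.

On that reference, the harmonic route gives a barrier that comes to 28.1 kcal/mol above the separated molecules, in free energy (harmonic, 1 M) at ωB97M-V/def2-TZVP//B3LYP-D3(BJ)/def2-SVP in the gas phase.

The Grimme route on the same reference gives a barrier that comes to 28.7 kcal/mol above the separated molecules, in free energy (low modes after Grimme, 1 M) at ωB97M-V/def2-TZVP//B3LYP-D3(BJ)/def2-SVP in the gas phase.

Where does the step lead? It leads to the closed ring `COCN1N=N[C@@H](B(OC)OC)[C@@H]1C`.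

The geometry method gives a reaction energy that comes to -19.4 kcal/mol between the minima at the two ends of the path, in electronic energy at B3LYP-D3(BJ)/def2-SVP in the gas phase.

The step has a reaction energy that comes to -23.1 kcal/mol between the minima at the two ends of the path, in electronic energy at ωB97M-V/def2-TZVP//B3LYP-D3(BJ)/def2-SVP in the gas phase.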